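Read the drawn reactant `CN(C)C(N)[C:2](N)=[O:1]` from the carbonyl outward. The carbonyl carbon C2 carries the oxygen O1, an amino group, and a neighbouring carbon that itself bears an amino group and a dimethylamino group. The other reactant is dihydrogen, `[H][H]`. The product is `CN(C)C(N)[CH:2](N)[OH:1]`, a single molecule in which C2 has four single bonds.

Setting the two sides next to each other gives the list of changes. C2-Ha forms and O1-Hb forms. Hb-Ha breaks. C2-O1 drops to a single bond. The four reacting atoms make a ring of four at the saddle point, and nothing else in either molecule takes part in the drawing.

What would one anticipate from the structures alone? The forecaster reasoned that nothing helps the dihydrogen to split here, so the step would have to pay for a strong bond between the two hydrogens and for the carbonyl pi bond inside a small ring. It reasoned that the amino nitrogen on C2 feeds its lone pair into the carbonyl, so the carbon should be a poor taker of a hydride-like hydrogen. The forecaster judged that the product gives up that amide stabilisation, so the barrier should be very high. On the geometry, the forecaster pictured a stretched and polarised dihydrogen, with the oxygen lone pairs expected to draw the proton-like Hb in early. The transfer of Ha to carbon was thought to be the more demanding one, so the new bond to oxygen should be relatively short and the new bond to carbon should be considerably longer against its final value. Counted by bond order, the forecaster expected the bond to oxygen to have come further than the bond to carbon.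

Now the saddle point itself. The calculation gives 2.01 Å for C2-Ha and 1.11 Å for O1-Hb and 1.28 Å for Hb-Ha at the transition state. On the bond to carbon: the forecast of 1.55 Å for C2-Ha came out 0.46 Å too short. On the bond to oxygen: the forecast of 1.25 Å for O1-Hb came out 0.14 Å too long, which counts as a hit.

Distances say only so much about how far a bond has changed, and bond orders speak to that question directly. A word on their meaning: the bond orders are of Wiberg's kind, in the IAO basis and the charges are IAO charges, at B3LYP-D3(BJ)/def2-SVP on the data set's geometries. The calculation finds that C2-Ha has made 20% of its change in bond order at the transition state, and O1-Hb has made 57% of its change in bond order. For the bond between the two hydrogens, Hb-Ha has made 71% of its change in bond order. On the two new bonds: the blind forecast that O1-Hb would be further along than C2-Ha at the transition state holds: at the transition state, O1-Hb is further along than C2-Ha. The carbonyl bond shows a C2-O1 bond order of 1.17 at the transition state. As for the position of the whole picture, on average the three forming and breaking bonds stand at 49% of their change in bond order, and the saddle point is central.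

Is the dihydrogen polarised in the ring? The calculation puts -0.48 e on Ha at the transition state and 0.30 e on Hb. The carbonyl atoms carry -0.54 e on O1 and 0.46 e on C2.

That leaves the energies. By way of convention, energies are given in electronic energy at B3LYP-D3/TZVP in the gas phase, unless something else is named, and a barrier is counted from the separate reactants, each as the data set optimised it on its own. The energies are the RGD1 data set's own, at B3LYP-D3/TZVP; the set assigned the saddle point to this reaction with a trained classifier and reports no path followed from it at a DFT level; bond orders and charges are ours, at B3LYP-D3(BJ)/def2-SVP on the data set's geometries. The calculation gives a 74.4 kcal/mol barrier in electronic energy at B3LYP-D3/TZVP in the gas phase (above the separate reactants, each as the data set optimised it on its own). On the height of the climb: the blind forecast of 80.0 kcal/mol for the barrier in electronic energy at B3LYP-D3/TZVP in the gas phase (above the separate reactants, each as the data set optimised it on its own) came out 5.6 kcal/mol too high. How do the two sides compare? The calculation gives a -1.1 kcal/mol reaction energy in electronic energy at B3LYP-D3/TZVP in the gas phase (between the molecules of the two sides, each as the data set optimised it on its own). For the way back, from the product to the amide and dihydrogen, the calculation gives a reverse barrier in electronic energy at B3LYP-D3/TZVP in the gas phase (above the product as the data set optimised it on its own) that comes to 75.6 kcal/mol.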